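`[CH2:6]=[O+:1][O-:3].COC(=O)c1cccc(CC[OH:2])c1`

Where is H2 at the saddle point of this step, nearer O2 or nearer O3? The step as drawn: `[CH2:6]=[O+:1][O-:3].COC(=O)c1cccc(CC[OH:2])c1>>COC(=O)c1cccc(CC[O:2][CH2:6][O:1][OH:3])c1`. As drawn, from left to right, this step is an addition of the O-H bond of a single water or alcohol molecule across a carbonyl oxide, computed in the gas phase. Partner A is `[CH2:6]=[O+:1][O-:3]`, which bears O1, O3 and C6, and partner B is `COC(=O)c1cccc(CC[OH:2])c1`, which bears O2 and H2.

Reading the drawing: in partner A, C6 is a methylene end, double-bonded to O1. O1 carries the formal plus charge and O3, the terminal oxygen, carries the formal minus charge. In partner B, O2 bears H2 and sits at the end of a two-carbon chain on a benzene ring; the ester group stands meta to that chain and some way from the reacting atoms. What has to change: C6-O2 forms, O3-H2 forms, O2-H2 breaks, and C6-O1 drops to a single bond. H2 ends up on O3, and C6 ends up joined to O1 and O2.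

Open points for later me: how long are these bonds at the saddle point, how far has each one come, which partner gives up charge, and what does it cost to bend each partner into shape?

Lengths next. The saddle point has C6-O2 measuring 2.05 Å at the transition state, against C6-O2 measuring 1.40 Å at the product end of the path. On the opening question, O2-H2 at the transition state, 1.07 Å, is shorter than O3-H2, 1.48 Å. The same O2-H2 bond starts out with O2-H2 measuring 0.99 Å at the reactant end of the path.

Now progress, for which the charges are IAO charges and the bond orders are of Wiberg's kind, in the IAO basis, at B3LYP-D3(BJ)/def2-SVP. C6-O2 stands at 32% of its change in bond order at the transition state, and O3-H2 stands at 19% of its change in bond order. For the bond that breaks, O2-H2 stands at 19% of its change in bond order. Along the path O3-H2 and O2-H2 change together. Is there any intermediate on the way, and where does the saddle point lie between the two ends? The path has a single stage, and the transition state is early.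

Which way does charge go? Partner B has given up 0.07 e of charge at the transition state, and partner A has taken up 0.07 e of charge at the transition state.

Energies now: here the level is ωB97M-V/def2-TZVP//B3LYP-D3(BJ)/def2-SVP in the gas phase, energies are told in electronic energy and a barrier is measured from the complex of the two partners, save where something else is named. What about the bending? The electronic distortion energy of partner B at B3LYP-D3(BJ)/def2-SVP in the gas phase, 7.7 kcal/mol, is smaller than that of partner A, 11.8 kcal/mol. On the other side of the ledger stands an electronic interaction energy of -31.2 kcal/mol between the two distorted partners at the transition state at B3LYP-D3(BJ)/def2-SVP in the gas phase.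

How high is the climb? The calculation has a 4.4 kcal/mol barrier in electronic energy above the complex of the two partners at ωB97M-V/def2-TZVP//B3LYP-D3(BJ)/def2-SVP in the gas phase. Where does the step end? The path closes with a -40.1 kcal/mol reaction energy in electronic energy between the minima at the two ends of the path at ωB97M-V/def2-TZVP//B3LYP-D3(BJ)/def2-SVP in the gas phase.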